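`[F:2][c:7]1ccc[cH:10][c:4]1-[c:1]1[c:9](c2ccc(cc2[n:6]1[CH2:5]C(=O)N1CCC(CC1)N(C)C)-c1noc(=O)[nH]1)[CH:8]1CCCCC1`

I start with the neighbours of C1-C4, the single bond between a five-membered ring and a benzene ring. Here is the molecule: `[F:2][c:7]1ccc[cH:10][c:4]1-[c:1]1[c:9](c2ccc(cc2[n:6]1[CH2:5]C(=O)N1CCC(CC1)N(C)C)-c1noc(=O)[nH]1)[CH:8]1CCCCC1`. I read it outward from that bond. The five-membered ring holds N6, C1 and C9, and it is fused to a second benzene ring. That fused ring carries a five-membered oxadiazolone ring on its far edge. The carbon on C9 belongs to a cyclohexane ring. The carbon on N6 leads to an amide carbonyl, and the amide nitrogen sits in a piperidine ring with a dimethylamino group on it. I set those far groups aside and return to the bond. Around C1-C4, C9 bears a branched alkyl carbon, N6 bears a methylene carbon, C10 bears a hydrogen and C7 bears a fluorine. That gives me four atoms to track, two on each ring. No bond forms or breaks: this is a biaryl-type turn through the plane. Each ring has two edges, and a turn through the plane pairs them up.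

I write down what the drawing leaves open. How far apart do the ring planes sit at rest? Which edge passes which? How tight do the contacts get on each edge? Does the frame around the bond give way? What does the turn cost, and does the end sit level with the start? OrbMol v2 (a neural network potential) supplied both geometries and energies.

I take the shape first. At the saddle point the angle between the two ring planes comes to 8°; it is about 65° at the start and about 60° at the end. Next comes a torsion. The torsion angle N6-C1-C4-C7 measures 164° at the saddle point. Now I pair the edges. At the saddle point N6 faces C10 and C9 faces C7. I go to the atoms at the rim. On the edge where N6 faces C10, the closest contact at the transition state is H5···H10 at 1.98 Å. At the transition state, where C9 meets C7, H8···F2 is down to 2.04 Å. Then I check one angle and one length. The angle C9-C1-C4 reads 132° in the transition state, against 129° at the start and 129° at the end. C1-C4 is 1.47 Å at the start, 1.49 Å at the transition state and 1.47 Å at the end. The potential aims to copy ωB97M-V with def2-TZVPD.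

I turn to the energies. Barriers count from the starting minimum, in gas-phase electronic energy. The turn costs a barrier of 21.1 kcal/mol. The barrier belongs to a single initial conformer. The end lies 1.7 kcal/mol above the start, and I read off a barrier of 19.4 kcal/mol for the way back. One last note on what this path covers. A second flat form, N6 beside C7, was left out.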